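We begin on the ring of `O=C1C=C(Br)C(=O)[CH:4]=[CH:5]1`, where C4 and C5 each carry one hydrogen, each sits next to a carbonyl carbon, and the bromine stands on the other ring double bond. Its partner `[CH:9]#[N+:3][O-:7]` has one hydrogen on C9, with N3 between C9 and O7. Drawn in full, the step on our board is `[CH:9]#[N+:3][O-:7].O=C1C=C(Br)C(=O)[CH:4]=[CH:5]1>>O=C1C=C(Br)C(=O)[C@H:4]2[CH:9]=[N:3][O:7][C@@H:5]12`.

As drawn, from left to right, this step is a 1,3-dipolar cycloaddition of a nitrile oxide to an alkene. The new bonds C9-C4 and O7-C5 close a ring of five atoms, C9-N3 goes from a triple to a double bond, and C4-C5 drops to a single bond.

What should we make of this before any energy appears? The forecaster reasoned that the two carbonyl neighbours would make the C4-C5 double bond highly electrophilic. It thought that a dipole without substituents would meet essentially no resistance. The forecaster concluded that the barrier should lie somewhat below that of a simple alkene. For the overall energy, the forecaster reasoned that trading pi bonds for two new sigma bonds should be strongly exothermic. It expected the lost conjugation of the quinone and the new fused ring to temper that release, and that the step would stay firmly downhill.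

Now we fix our convention: unless something else is named, an energy here is an electronic energy at ωB97M-V/def2-TZVP on geometries from B3LYP-D3(BJ)/def2-SVP in the gas phase and a barrier is counted from the separated molecules. For the climb, the calculation gives an 11.1 kcal/mol barrier in electronic energy above the separated molecules at ωB97M-V/def2-TZVP//B3LYP-D3(BJ)/def2-SVP in the gas phase. The blind forecast of 11.0 kcal/mol for the barrier in electronic energy above the separated molecules at ωB97M-V/def2-TZVP//B3LYP-D3(BJ)/def2-SVP in the gas phase came out 0.1 kcal/mol too low, which counts as a hit.

Where does the count begin? The two partners can also sit together as a complex, the minimum at the reactant end of the path. That minimum gives us a second number for the same saddle point, a 16.6 kcal/mol barrier in electronic energy above the complex of the two partners at ωB97M-V/def2-TZVP//B3LYP-D3(BJ)/def2-SVP in the gas phase.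

Next we ask how far apart the two zeros lie on the level of the geometries. Counted from the complex of the two partners the barrier in electronic energy at B3LYP-D3(BJ)/def2-SVP in the gas phase is 7.1 kcal/mol higher than counted from the separated molecules. Keep basis-set superposition in mind: with a double-zeta basis, partners that sit close use each other's basis functions, so the complex and the saddle point both come out a few kcal/mol too low relative to the separated molecules.

Now we keep the structures and change the method. One set of structures, the saddle point and the minima on both sides as optimised at B3LYP-D3(BJ)/def2-SVP, gives a barrier in electronic energy above the separated molecules in the gas phase of 6.7 kcal/mol at B3LYP-D3(BJ)/def2-SVP, 4.9 kcal/mol at B3LYP-D3(BJ)/6-31G(d), 10.2 kcal/mol at ωB97X-D/def2-SVP and 11.1 kcal/mol at ωB97M-V/def2-TZVP. Taking the smaller basis first, in electronic energy in the gas phase, the change from B3LYP-D3(BJ)/def2-SVP to B3LYP-D3(BJ)/6-31G(d)//B3LYP-D3(BJ)/def2-SVP lowers the barrier, counted from the separated molecules, by 1.8 kcal/mol. Turning to the other functional, in electronic energy in the gas phase, the change from B3LYP-D3(BJ)/def2-SVP to ωB97X-D/def2-SVP//B3LYP-D3(BJ)/def2-SVP raises the barrier, counted from the separated molecules, by 3.5 kcal/mol.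

Last on this list come the continuum media. We start with acetonitrile: the barrier, counted from the separated molecules, rises by 1.1 kcal/mol on the way from the gas phase into a conductor-like polarizable continuum model of acetonitrile, at B3LYP-D3(BJ)/def2-SVP, in electronic energy. With the second model, the barrier, counted from the separated molecules, moves by 0.5 kcal/mol on the way from the gas phase into the SMD (solvation model based on density) continuum model of acetonitrile, at B3LYP-D3(BJ)/def2-SVP, in electronic energy: the two values count as about the same. Turning to toluene, the barrier, counted from the separated molecules, moves by 0.6 kcal/mol on the way from the gas phase into a conductor-like polarizable continuum model of toluene, at B3LYP-D3(BJ)/def2-SVP, in electronic energy: the two values count as about the same. The second model completes the set: the barrier, counted from the separated molecules, moves by 0.9 kcal/mol on the way from the gas phase into the SMD (solvation model based on density) continuum model of toluene, at B3LYP-D3(BJ)/def2-SVP, in electronic energy: the two values count as about the same.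

Where does the step lead? The calculation arrives at a reaction energy of -40.3 kcal/mol in electronic energy between the separate, relaxed molecules of the two sides at ωB97M-V/def2-TZVP//B3LYP-D3(BJ)/def2-SVP in the gas phase. The blind forecast of -38.0 kcal/mol for the reaction energy in electronic energy between the separate, relaxed molecules of the two sides at ωB97M-V/def2-TZVP//B3LYP-D3(BJ)/def2-SVP in the gas phase came out 2.3 kcal/mol too high. We also note a reaction energy of -34.8 kcal/mol in electronic energy between the minima at the two ends of the path at ωB97M-V/def2-TZVP//B3LYP-D3(BJ)/def2-SVP in the gas phase. The board ends with a reaction energy of -25.9 kcal/mol in electronic energy between the minima at the two ends of the path at B3LYP-D3(BJ)/def2-SVP in the gas phase.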